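Two bonds have to be made in `CC[N:1]=[N+:3]=[N-:6].CC/[CH:4]=[CH:9]/C>>CC[N:1]1[N:3]=[N:6][C@@H:9](C)[C@@H:4]1CC`: N1-C4 and N6-C9. Nothing in the drawing breaks outright, yet C4-C9 drops to a single bond, and N1-N3 drops to a single bond too. N3 stands between N1 and N6 and stays bonded to both. It carries the positive formal charge in the azide, N6 carries the negative one, and the product shows neither. N1 bears an ethyl group, C4 bears another, and C9 bears a methyl group. The product ring holds five atoms: N1, N3, N6, C9 and C4.

As drawn, from left to right, this step is a 1,3-dipolar cycloaddition of an azide to an alkene.

A sceptic asks what the word barrier refers to here. How high is the saddle point? Counted from what? Does the answer survive a change in the method that evaluates the energy? Each question needs its own answer, and a convention has to come ahead of any figure.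

The setting, unless another is named: electronic energy, ωB97M-V/def2-TZVP//B3LYP-D3(BJ)/def2-SVP, the gas phase; a barrier is measured from the separated molecules.

On that convention, the calculation finds a barrier in electronic energy above the separated molecules at ωB97M-V/def2-TZVP//B3LYP-D3(BJ)/def2-SVP in the gas phase that comes to 20.8 kcal/mol.

From where else can the count to the same saddle point begin? A second count yields a barrier in electronic energy above the complex of the two partners at ωB97M-V/def2-TZVP//B3LYP-D3(BJ)/def2-SVP in the gas phase that comes to 24.4 kcal/mol.

How far apart do the two zeros lie? Counted from the complex of the two partners the barrier in electronic energy at B3LYP-D3(BJ)/def2-SVP in the gas phase is 5.0 kcal/mol higher than counted from the separated molecules. One caution: in a basis of this size each partner borrows the other's basis functions once the two are close, which lowers the complex and the transition state by a few kcal/mol against the separated molecules (basis-set superposition).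

Now the zero returns to the separated molecules, and the method becomes the open question. What does each method give for the same structures?

Keeping the structures of the saddle point and of the minima on both sides as B3LYP-D3(BJ)/def2-SVP gave them, the barrier in electronic energy above the separated molecules in the gas phase is 14.4 kcal/mol at B3LYP-D3(BJ)/def2-SVP, 13.4 kcal/mol at B3LYP-D3(BJ)/6-31G(d), 18.3 kcal/mol at ωB97X-D/def2-SVP and 20.8 kcal/mol at ωB97M-V/def2-TZVP.

What does each replacement do by itself, measured against the method that supplied the geometries? Going from B3LYP-D3(BJ)/def2-SVP to B3LYP-D3(BJ)/6-31G(d)//B3LYP-D3(BJ)/def2-SVP, in electronic energy in the gas phase, moves the barrier, counted from the separated molecules, by 1.0 kcal/mol, which counts as about the same. In the second comparison, going from B3LYP-D3(BJ)/def2-SVP to ωB97X-D/def2-SVP//B3LYP-D3(BJ)/def2-SVP, in electronic energy in the gas phase, raises the barrier, counted from the separated molecules, by 3.9 kcal/mol.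

One question remains: where does the step lead?

The step shows a -23.7 kcal/mol reaction energy in electronic energy between the minima at the two ends of the path at B3LYP-D3(BJ)/def2-SVP in the gas phase.

It also shows a -28.2 kcal/mol reaction energy in electronic energy between the minima at the two ends of the path at ωB97M-V/def2-TZVP//B3LYP-D3(BJ)/def2-SVP in the gas phase.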